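Two molecules on the page, one ring at the end: `C/[CH:2]=[CH:7]/[CH:1]=[CH2:3].Brc1ccc(C[CH:9]=[O:4])cc1>>C[C@@H:2]1[CH:7]=[CH:1][CH2:3][C@H:9](Cc2ccc(Br)cc2)[O:4]1`.

The forecaster judged the carbonyl group a poor partner for a diene unless something activated it. It reasoned that the benzyl substituent would neither withdraw electrons strongly nor conjugate with the carbonyl. It thought the methyl group would activate the diene only modestly. The forecaster concluded that the thermal barrier should stand well above that of an activated alkene partner. Next came the two bonds. The forecaster pictured C3-C9 as the more advanced bond, joining a nucleophilic diene terminus to an electrophilic carbonyl carbon. It expected C2-O4 to be markedly longer, since C2 bears the methyl group and seemed a worse match for oxygen. The forecaster judged that one advanced bond and one beginning bond would give a central transition state, neither reactant-like nor product-like.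

Now I go through it myself, one item at a time. The step drawn here, read from left to right, is a hetero-Diels-Alder reaction of a diene with a heterodienophile. Partner A is `[CH2:3]=[CH:1]/[CH:7]=[CH:2]/C`, which bears C1, C2, C3 and C7, and partner B is `[O:4]=[CH:9]Cc1ccc(Br)cc1`, which bears O4 and C9.

I read the drawing and commit to it. Two bonds form, C3-C9 and C2-O4. The product ring has six atoms: O4, C2, C7, C1, C3 and C9. C1-C7 rises to a double bond. C3-C1 and C7-C2 drop to single bonds, and so does C9-O4.

Energies come next, and I fix the convention before using any. Energies are given in electronic energy at ωB97X-D/def2-TZVP//B3LYP-D3(BJ)/def2-SVP in the gas phase and a barrier is counted from the separated molecules, unless something else is named. I take the whole step from end to end. The calculation places a -28.3 kcal/mol reaction energy at ωB97X-D/def2-TZVP//B3LYP-D3(BJ)/def2-SVP in the gas phase, in electronic energy, between the separate, relaxed molecules of the two sides.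

That is the overall balance. The climb is a separate question, so I begin with the orbitals. Which frontier pair sits closer? The gap from the HOMO of partner A to the LUMO of partner B at B3LYP-D3(BJ)/def2-SVP, 5.2 eV, is smaller than the gap from the HOMO of partner B to the LUMO of partner A at B3LYP-D3(BJ)/def2-SVP, 5.8 eV.

Does charge move between the partners on the way up? I define my terms here. The charges are IAO charges and the bond orders are of Wiberg's kind, in the IAO basis, at B3LYP-D3(BJ)/def2-SVP. Partner A has given up 0.26 e of charge at the transition state, and partner B has taken up 0.26 e of charge at the transition state.

What does it cost to bend the two partners into their saddle-point shapes? The electronic distortion energy of partner A at B3LYP-D3(BJ)/def2-SVP in the gas phase, 26.3 kcal/mol, is larger than that of partner B, 16.4 kcal/mol. Against that cost stands an electronic interaction energy of -28.9 kcal/mol between the two distorted partners at the transition state at B3LYP-D3(BJ)/def2-SVP in the gas phase. The 26.3 kcal/mol of electronic energy to distort partner A, the 16.4 kcal/mol of electronic energy to distort partner B and the electronic interaction energy of -28.9 kcal/mol between them add up to the barrier of 13.8 kcal/mol in electronic energy above the separated molecules at B3LYP-D3(BJ)/def2-SVP in the gas phase.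

One barrier remains, the one I commit to. The calculation gives a barrier of 20.8 kcal/mol at ωB97X-D/def2-TZVP//B3LYP-D3(BJ)/def2-SVP in the gas phase, in electronic energy, above the separated molecules. The blind forecast of 30.0 kcal/mol for the barrier in electronic energy above the separated molecules at ωB97X-D/def2-TZVP//B3LYP-D3(BJ)/def2-SVP in the gas phase lies 9.2 kcal/mol over the calculated value.

On to geometry. I anchor the scale in the finished ring, which has C3-C9 at 1.55 Å at the product end of the path and C2-O4 at 1.43 Å.

Now the saddle point, starting with the new carbon-carbon bond. The optimised structure has C3-C9 at 1.97 Å at the transition state. The forecast of 2.05 Å for C3-C9 is 0.08 Å longer than the calculated value and counts as a hit.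

The carbon-oxygen bond comes next. Here the structure shows C2-O4 at 2.13 Å. The forecast of 2.45 Å for C2-O4 is 0.32 Å longer than the calculated value.

Lengths are one measure, and bond orders are another. The bond order of C3-C9 at the transition state, 0.51, is larger than that of C2-O4, 0.29. Along the old diene chain I find a bond order of 1.42 for C1-C7 at the transition state, a bond order of 1.38 for C3-C1 and a bond order of 1.46 for C7-C2. The old carbonyl shows a bond order of 1.43 for C9-O4.

How far have the new bonds come? C3-C9 has covered 52% of the way to its product bond order, and C2-O4 has covered 31% of the way to its product bond order. The two forming bonds have made 41% of their change in bond order on average. At the transition state, C2-O4 is less advanced than C3-C9. Along the path the bonds change in one stage.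

One item is left, the character of the saddle point. The blind forecast that the transition state would be central holds: the transition state is central.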